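`O=[C:8]=[CH:7]F.CCC[CH:3]=[O:9]>>CCC[C@H:3]1[C@H:7](F)[C:8](=O)[O:9]1`

`O=[C:8]=[CH:7]Cl.CCC[CH:3]=[O:9]>>CCC[C@@H:3]1[C@@H:7](Cl)[C:8](=O)[O:9]1`

Read from left to right, both reactions drawn here are of one class: each is a [2+2] cycloaddition of a ketene with a carbonyl compound to a beta-lactone.

The single change between the two structures is the halogen on C7: the fluoro member carries a fluorine atom there, the chloro member a chlorine atom. In each ketene, C7 bears this halogen and one hydrogen and is double-bonded to C8, which is also double-bonded to a terminal oxygen atom. The partner in both members is butanal, whose carbonyl carbon C3 is double-bonded to O9 and carries a propyl chain. Two bonds form in each member, C7-C3 and C8-O9, and none breaks outright. C7-C8 drops to a single bond, and C3-O9 drops to a single bond. The halogen therefore stands directly on a reacting atom, C7, which gains a bond to C3. Each product is a four-membered ring of C3, C7, C8 and O9, with C8 as its carbonyl carbon, the halogen on C7 and the propyl chain on C3.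

No structure is optimised anew in the solvent model: the geometries are the gas-phase ones; two barriers that lie 1.0 kcal/mol or less apart count as too close to call; the numbers compared are electronic energies at B3LYP-D3(BJ)/def2-SVP; either member's barrier starts from the separated molecules.

In the gas phase, the fluoro member has a barrier of 8.3 kcal/mol and the chloro member one of 12.9 kcal/mol; the fluoro member's is the lower by 4.6 kcal/mol.

The fluoro member comes to a barrier of 7.7 kcal/mol in a conductor-like polarizable continuum model of acetonitrile, the chloro member to one of 11.5 kcal/mol: the fluoro member has the lower barrier, by 3.8 kcal/mol.

Between the gas phase and the conductor-like model of acetonitrile the two barriers move by -0.6 kcal/mol (the fluoro member) and -1.4 kcal/mol (the chloro member); the gap, the chloro member's barrier less the fluoro member's, goes from +4.6 kcal/mol to +3.8 kcal/mol: a move of 0.8 kcal/mol.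

With 455 pairs of 355 reactions of this class counted, the median size of a barrier's move is 0.9 kcal/mol, that of a gap's move 0.7 kcal/mol; 1.5 kcal/mol or less is the move of eight gaps in ten; of the 332 pairs whose gap is called in the gas phase, the order in the conductor-like model of acetonitrile is the same in 306, the reverse in 5 and too close to call in 21; the count takes in this pair too.

As for a further pair of this class, carry the gap over from the gas phase to the conductor-like model of acetonitrile unchanged and allow 1.5 kcal/mol, which covers eight cases of ten; a barrier by itself moves by 0.9 kcal/mol in the median, more than a gap (0.7 kcal/mol) but less than twice as far; the 1.5 kcal/mol comes from the spread of the gaps' moves and says nothing of the error of the continuum model.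

With 0.8 kcal/mol, the move of this pair's gap lies within the allowance of 1.5 kcal/mol; and the order stands: the lower barrier is the fluoro member's in the gas phase and in the conductor-like model of acetonitrile.

How often such an estimate holds was counted on some computed cases of the class; for further cases it may hold less often.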